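The bonds to be made and broken can be read from `[H]/N=[C:3](/C(N)=O)[C:4](=[O:5])[NH:9]C>>[O+:5]#[C-:4].[H]/N=[C:3](/C(N)=O)[NH:9]C`: N9-C3 forms, C4-C3 breaks and N9-C4 breaks. The steps of its class are taken from two public data sets and computed anew: those in which the same pattern of bonds between the same elements forms, breaks and changes in order.

What is the reactant? It is `[H]/N=[C:3](/C(N)=O)[C:4](=[O:5])[NH:9]C`, a chain of three carbons. C3 stands in the middle of the chain and carries a double bond to an imine nitrogen, which bears one hydrogen. On one side of C3 sits a primary amide group, with none of its atoms labelled. On the other side sits C4, the carbonyl carbon of a second amide group. C4 has a double bond to O5 and a single bond to N9, and N9 bears one hydrogen and a methyl group.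

What surrounds C4 as the bonds change? C4 is bonded to three atoms as drawn: C3, O5 and N9. Two of those three bonds are the ones that break, so O5 is the one partner that C4 retains.

What is new in the products? One product is carbon monoxide, `[C-:4]#[O+:5]`, drawn with a triple bond between C4 and O5, a formal negative charge on C4 and a formal positive charge on O5. The other is the amidine `[H]/N=[C:3](\[NH:9]C)C(N)=O`, in which N9, still bearing its hydrogen and its methyl group, is bonded directly to C3.

Which atoms make up the ring at the saddle point? Three of the labelled atoms, C3, C4 and N9, form that ring, and C4-O5 lies outside it.

Gas phase, electronic energies, barriers from the minimum at the reactant end of the path; the geometries come from B3LYP-D3(BJ)/def2-SVP. This step's barrier reads 75.1 kcal/mol at M06-2X/def2-TZVP and 75.1 kcal/mol at ωB97M-V/def2-TZVP, a move by 0.0 kcal/mol. The 58 steps of its class computed alike show +0.1 kcal/mol in the median for that change, eight of ten between -0.9 kcal/mol and +0.8 kcal/mol: this step lies inside that span. A small median move, +0.1 kcal/mol: what counts on a next step of this class computed alike is the allowance, 1.0 kcal/mol around the barrier at M06-2X/def2-TZVP with the median added: it held in eight of ten or more of these steps. This step's own sum, 75.2 kcal/mol, misses its barrier at ωB97M-V/def2-TZVP by 0.1 kcal/mol: within the allowance; with nothing added the two barriers lie 0.0 kcal/mol apart; this step is itself among the 58 steps counted.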